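`FC(F)/[CH:5]=[CH:3]\[CH2:4][SiH3:2]`

As drawn, the silyl group sits on the methylene carbon C4: Si2 carries three hydrogens and has C4 as its only carbon neighbour. Next to C4 stands C3, an alkene carbon with one hydrogen, and C3 is joined by the double bond to C5, which carries one hydrogen and the difluoromethyl group. The reactant is `FC(F)/[CH:5]=[CH:3]\[CH2:4][SiH3:2]`. Its double bond is drawn with the difluoromethyl group and C4 on the same side. The carbon of the difluoromethyl group is unlabelled; it bears two fluorines and one hydrogen, and none of its own bonds changes in this reaction.

The silyl group moves from one end of the three-carbon chain to the other. Si2-C5 forms and Si2-C4 breaks in the same step. In that step C4-C3 rises to a double bond, and C3-C5 drops to a single bond.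

The product is `FC(F)[C@H:5]([CH:3]=[CH2:4])[SiH3:2]`. There C5 is bonded to four different partners: Si2, C3, the carbon of the difluoromethyl group and one hydrogen. It is drawn as a stereocentre of one defined configuration, whereas the reactant has no stereocentre. C3 and C4 now make up a vinyl group attached to C5, with C4 as a methylene end carrying two hydrogens. Si2 still carries its three hydrogens. The difluoromethyl group remains on C5, the atom that held it in the reactant. The silyl group and the difluoromethyl group stood at opposite ends of the chain in the reactant, and in the product both are attached to C5.

A card of this reaction's class is counted over 33 reactions that we have computed ourselves, each with a path that joins its two ends; each is, as drawn, a 1,3-silyl shift of an allylsilane; all of them start from an (E)- or (Z)-3-substituted allylsilane with three hydrogens on silicon, an (E)-3-substituted allyldimethylsilane, or an (E)-crotylsilane with two hydrogens and an aryl or tert-butyl group on silicon; this reaction, of which the same holds, is not among them. The level is ωB97M-V/def2-TZVP//B3LYP-D3(BJ)/def2-SVP in the gas phase, the energies are electronic, and a barrier counts from the minimum at the reactant end of the path. Eight of ten barriers of the card lie between 45.4 kcal/mol and 49.9 kcal/mol; the median, 47.1 kcal/mol, is the estimate for this reaction. With each member left out in turn, the median of the others misses its barrier by 1.8 kcal/mol on the mean and comes within two kcal/mol for 76% of them. Computed for this reaction itself, the barrier is 47.7 kcal/mol. That lies inside the span of the card's middle eight tenths. The estimate is 0.6 kcal/mol too low; this miss is smaller than the card's mean error, 1.8 kcal/mol. At the saddle point, Si2-C5 measures 2.29 Å to 2.40 Å in eight of ten of the card's reactions; the estimate, their median, is 2.36 Å, the calculated length 2.36 Å, 0.00 Å apart; Si2-C4 measures 2.33 Å to 2.49 Å in eight of ten of the card's reactions; the estimate, their median, is 2.37 Å, the calculated length 2.37 Å, 0.00 Å apart. By how far its bonds have changed, this is a central transition state.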